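`COc1ccccc1[C-:9]([CH:1]=[CH2:4])[N+:2]#[C:7]C`

Start with C9, the carbon that carries the formal negative charge in the reactant. Three groups sit on it: a phenyl ring with a methoxy group on the ring carbon next to the point of attachment, a vinyl group attached through C1, and N2. C4 is the methylene end of that vinyl group. N2 carries the formal positive charge and is triply bonded to C7, and C7 bears a methyl group. In the reactant, C4 and C7 share no bond, and the chain runs C4, C1, C9, N2, C7.

The reaction as drawn is `COc1ccccc1[C-:9]([CH:1]=[CH2:4])[N+:2]#[C:7]C>>COc1ccccc1[C:9]1=[CH:1][CH2:4][C:7](C)=[N:2]1`. As drawn, from left to right, this step is a 1,5-electrocyclisation of a C-vinyl nitrile ylide.

The right-hand side holds a five-membered ring. The ring atoms are C9, C1, C4, C7 and N2. C7-C4 forms and closes that ring. C1-C4 drops to a single bond, and C9-C1 rises to a double bond. C7-N2 is drawn triple on the left and double on the right. The product keeps the methyl group on C7 and the aryl ring on C9, and both formal charges of the reactant are gone from the drawing. The methoxy oxygen and the methyl carbon stand outside the ring.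

For the energies, the level is B3LYP-D3(BJ)/def2-SVP in the gas phase and the energies are given in electronic energy, unless something else is named; a barrier is counted from the minimum at the reactant end of the path. For the bonds, the bond orders are of Wiberg's kind, in the IAO basis.

The atoms to watch are C4 and C7: 1% into the stretch of the path in which the bonds change, the electronic energy at B3LYP-D3(BJ)/def2-SVP in the gas phase stands at 7.1 kcal/mol above the minimum at the reactant end of the path; C7-C4 is 2.77 Å long (bond order 0.13).

How high does the saddle point stand above the reactant? The calculation finds a 10.5 kcal/mol barrier in electronic energy above the minimum at the reactant end of the path at B3LYP-D3(BJ)/def2-SVP in the gas phase. Beside it stands an 8.9 kcal/mol barrier in electronic energy above the minimum at the reactant end of the path at ωB97M-V/def2-TZVP//B3LYP-D3(BJ)/def2-SVP in the gas phase.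

Where does the transition state lie? The transition state comes at 31% of the stretch of the path in which the bonds change. Judged by how far the bond change has come at the transition state, 23% (under 40% early, over 60% late), the transition state is early; the per cent of the stretch says where it lies on the way, which is another measure. The path has a single stage.

Where on the way does C7-C4 reach the middle of its change? C7-C4 reaches half of its change at 52% of the stretch of the path in which the bonds change.

The bond to look at here is C7-C4: 99% into the stretch of the path in which the bonds change, the electronic energy at B3LYP-D3(BJ)/def2-SVP in the gas phase stands at 32.9 kcal/mol below the minimum at the reactant end of the path; C7-C4 is 1.66 Å long (bond order 0.96). The point at 99% of that stretch is not the path's end: its energy stands 12.2 kcal/mol above the minimum at the product end of the path. The whole step has a reaction energy in electronic energy between the minima at the two ends of the path at B3LYP-D3(BJ)/def2-SVP in the gas phase that comes to -45.1 kcal/mol. This step's reaction energy is better taken from ωB97M-V/def2-TZVP, which on the same geometries gives -53.4 kcal/mol.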